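`[CH3:5][OH:3].COC[N:9]=[CH2:4]>>[CH2:5]=[O:3].COC[NH:9][CH3:4]`

`[CH3:5][OH:3].Fc1ccccc1[N:9]=[CH2:4]>>[CH2:5]=[O:3].Fc1ccccc1[NH:9][CH3:4]`

The two reactions shown share their class: either one, taken from left to right as drawn, is an uncatalysed transfer of two hydrogens from an alcohol to an imine.

Both reactions share the same alcohol on the left-hand side, methanol, with C5 bearing H5 and O3 bearing H3, and the same carbonyl compound on the right-hand side, formaldehyde, made up of C5 and O3. The left-hand side of each reaction also holds an imine whose methylene end C4 is double-bonded to N9; the right-hand side also holds the amine in which N9 carries the former H3 and C4, now a methyl carbon, carries the former H5. The right-hand side thus has two bonds that the left-hand side lacks, H5-C4 and H3-N9. Two are gone, H5-C5 and O3-H3. C5-O3 rises to a double bond, and C4-N9 drops to a single bond. The changed group is the substituent on N9. In the methoxymethyl member it is a methylene carbon carrying a methoxy oxygen; in the 2-fluorophenyl member it is a benzene ring with fluorine on the ring carbon next to the one bonded to N9. On both sides of each reaction the group stands directly on N9, an atom whose bonds change; the methoxy oxygen and the fluorine lie further off.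

The structures of reactants and products were optimised once, at B3LYP-D3(BJ)/def2-SVP, and both levels use them; which member has the lower, that is the more negative, reaction energy is said only for differences above 1.0 kcal/mol; the four reaction energies are electronic energies, computed for the gas phase; a reaction energy is, for both members, the difference between the separate, relaxed molecules of the two sides, left-hand side subtracted from right-hand side.

Taken at B3LYP/def2-SVP, the reaction energy is -5.4 kcal/mol in the methoxymethyl member's case and -10.4 kcal/mol in the 2-fluorophenyl member's: the 2-fluorophenyl member is lower in reaction energy by 5.0 kcal/mol.

At B3LYP-D3(BJ)/def2-SVP the methoxymethyl member shows a reaction energy of -6.1 kcal/mol, the 2-fluorophenyl member one of -10.9 kcal/mol, so that the 2-fluorophenyl member lies 4.8 kcal/mol lower.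

Subtracting the methoxymethyl member's reaction energy from the 2-fluorophenyl member's gives the energy of a formal exchange: the 2-fluorophenyl member's reaction forwards, the methoxymethyl member's backwards.

The shifts from B3LYP/def2-SVP to B3LYP-D3(BJ)/def2-SVP are -0.7 kcal/mol (the methoxymethyl member) and -0.5 kcal/mol (the 2-fluorophenyl member); that takes the difference from -5.0 kcal/mol to -4.8 kcal/mol: a change of 0.2 kcal/mol.

For this class the count runs over 169 pairs, which draw on 157 reactions: this change of level shifts a reaction energy by 0.5 kcal/mol and the difference within a pair by 0.2 kcal/mol, median sizes; in eight pairs out of ten the difference changes by at most 0.6 kcal/mol; for the 117 pairs that can be ranked at B3LYP/def2-SVP, the ranking at B3LYP-D3(BJ)/def2-SVP is the same in 109, reversed in none and too close to call in 8; this pair is one of the pairs counted for the class.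

For a pair of the class that was not counted, take the difference as it stands at B3LYP/def2-SVP and use that value at B3LYP-D3(BJ)/def2-SVP: eight pairs out of ten stay within 0.6 kcal/mol; in 109 of the 117 ranked pairs the lower member stays the same; a difference changes by 0.2 kcal/mol in the median, a reaction energy on its own shifts by 0.5 kcal/mol: at least twice as much; agreement between the two settings is counted; the accuracy of either level is a separate matter.

Carried over unchanged, this pair's difference would be off by 0.2 kcal/mol, within the 0.6 kcal/mol allowed; at B3LYP/def2-SVP as at B3LYP-D3(BJ)/def2-SVP, the lower reaction energy belongs to the 2-fluorophenyl member.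

How often such an estimate holds was counted on some computed cases of the class; for further cases it may hold less often.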